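In the reaction `C[C@H:3]1[CH:9]=[C:7](c2ccccc2)[CH2:6][S:5]1(=O)=O>>C/[CH:3]=[CH:9]\[C:7](c1ccccc1)=[CH2:6].O=[S:5]=O`, the saturated ring carbon C3 bears a methyl group and one hydrogen and is a stereogenic centre, the other saturated ring carbon C6 is a methylene group, and a phenyl group stands on the double-bond carbon C7, which is bonded to C6. The second double-bond carbon, C9, bears one hydrogen and is bonded to C3. Sulfur S5 lies between C3 and C6 and carries two oxygens. The reactant is a cyclic sulfone with five atoms in its ring: four carbons and one sulfur. In the reaction, C3-S5 breaks and C6-S5 breaks, and S5 departs with its two oxygens as a molecule of sulfur dioxide. The open carbon chain that remains is a diene. C3-C9 rises to a double bond, C7-C6 rises to a double bond, and C9-C7 drops to a single bond. C3 is now a double-bond carbon in a (Z) alkene unit and no longer a stereogenic centre, and C6 is now a terminal methylene end. 35 reactions that we have computed ourselves make up a card (the numbers of one class's reactions, counted together) of this reaction's class: each is, as drawn, a cheletropic loss of sulfur dioxide from a 3-sulfolene to a diene; they all start from a 3-sulfolene with a methyl group on a saturated ring carbon and a group on a double-bond carbon; for each the path counted is the one that forms the new stereogenic double bond in the (Z) form. What changes across the card's reactions: the group on the double-bond carbon farther from the methyl group; apart from that they are drawn alike. All energies here are electronic, at ωB97M-V/def2-TZVP//B3LYP-D3(BJ)/def2-SVP in the gas phase, and a barrier is measured from the minimum at the reactant end of the path. Half of the card's barriers lie under 37.7 kcal/mol, half over it; the middle eight tenths reach from 36.5 kcal/mol to 39.0 kcal/mol. The card's test on itself: each member is left out in turn and given the median of the others; the mean absolute error is 0.9 kcal/mol, and 94% of the estimates lie within two kcal/mol. The other members' median gives this reaction 37.7 kcal/mol. This reaction's barrier from the calculation itself is 38.0 kcal/mol. This barrier lies inside the span in which eight of ten of the card's barriers lie. The estimate missed by 0.3 kcal/mol, too low; that is smaller than the card's mean error of 0.9 kcal/mol. Of the two breaking bonds the card counts, in each reaction, the shorter and the longer; at the saddle point, for the shorter breaking bond (C6-S5 here) the card's middle eight tenths run from 2.16 Å to 2.30 Å, the card's estimate is 2.24 Å, the calculated length 2.17 Å; for the longer breaking bond (C3-S5 here) the card's middle eight tenths run from 2.42 Å to 2.52 Å, the card's estimate is 2.46 Å, the calculated length 2.52 Å.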